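`COC/[CH:1]=[CH:7]/[CH:6]=[CH2:4].FC[CH:2]=[O:8]`

The bonds to watch are C1-C2 and C4-O8, and you can find both in the reaction as drawn: `COC/[CH:1]=[CH:7]/[CH:6]=[CH2:4].FC[CH:2]=[O:8]>>COC[C@@H:1]1[CH:7]=[CH:6][CH2:4][O:8][C@@H:2]1CF`. What has to be made? Two new bonds. C1-C2 forms between the chain carbon that carries the methoxymethyl group and the carbonyl carbon of `[O:8]=[CH:2]CF`, and C4-O8 forms between the methylene end of the chain and the carbonyl oxygen. What has to give way? C1-C7 drops to a single bond, C6-C4 drops to a single bond, and C2-O8 drops to a single bond, while C7-C6 rises to a double bond. Walk round the product and you pass C1, C7, C6, C4, O8 and C2, a ring of six atoms with the fluoromethyl group on C2. As drawn, from left to right, this step is a hetero-Diels-Alder reaction of a diene with a heterodienophile.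

Now turn to the saddle point between the two sides. It was optimised at B3LYP-D3(BJ)/def2-SVP, as were the minima on both sides, and there the reacting atoms form a ring of six atoms in an endo shape. Every other level today is a single point on those geometries. So three questions stand open. How high is the barrier at each level? What is the reaction energy at each? And how far does each single-point barrier stand from the barrier at the geometry's own level?

Keep one convention in mind: the setting, unless another is named: electronic energy, B3LYP-D3(BJ)/def2-SVP, the gas phase, with a barrier measured from the separated molecules. For the climb to the saddle point, the calculation gives a 15.5 kcal/mol barrier in electronic energy above the separated molecules at B3LYP-D3(BJ)/def2-SVP in the gas phase. And for the whole step? It comes out with a -30.0 kcal/mol reaction energy in electronic energy between the separate, relaxed molecules of the two sides at B3LYP-D3(BJ)/def2-SVP in the gas phase.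

Take ωB97X-D/def2-SVP next, which puts another functional on the same basis set. How high is the saddle point here? This single point yields a 19.1 kcal/mol barrier in electronic energy above the separated molecules at ωB97X-D/def2-SVP//B3LYP-D3(BJ)/def2-SVP in the gas phase. For the whole step you get a -35.5 kcal/mol reaction energy in electronic energy between the separate, relaxed molecules of the two sides at ωB97X-D/def2-SVP//B3LYP-D3(BJ)/def2-SVP in the gas phase. And the shift? Set against B3LYP-D3(BJ)/def2-SVP, ωB97X-D/def2-SVP//B3LYP-D3(BJ)/def2-SVP raises the barrier, counted from the separated molecules, by 3.6 kcal/mol; both barriers are in electronic energy in the gas phase.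

That leaves M06-2X/6-311+G(d,p), with another functional and another basis set. Its single point for the saddle point gives a 20.1 kcal/mol barrier in electronic energy above the separated molecules at M06-2X/6-311+G(d,p)//B3LYP-D3(BJ)/def2-SVP in the gas phase. The whole step stands at a -32.2 kcal/mol reaction energy in electronic energy between the separate, relaxed molecules of the two sides at M06-2X/6-311+G(d,p)//B3LYP-D3(BJ)/def2-SVP in the gas phase. What is the shift this time? Set against B3LYP-D3(BJ)/def2-SVP, M06-2X/6-311+G(d,p)//B3LYP-D3(BJ)/def2-SVP raises the barrier, counted from the separated molecules, by 4.6 kcal/mol; both barriers are in electronic energy in the gas phase.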